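Before anything happens, you read the groups off the drawing: `C[N-:3][N+:5]#[C:1]C(F)(F)F.C[C:9]#[C:7]c1ccoc1>>C[n:3]1[n:5][c:1](C(F)(F)F)[c:9](C)[c:7]1-c1ccoc1`. The step drawn here, read from left to right, is a 1,3-dipolar cycloaddition of a nitrile imine to an alkyne.

Start with the left-hand molecule. What sits on its chain of three reacting atoms? N3 carries a methyl group and the formal negative charge. N5, in the middle, carries the formal positive charge and has no substituent. C1, at the other end, carries the trifluoromethyl group and is drawn triple-bonded to N5.

Now the other partner. C9 and C7 are the two carbons of its triple bond, and neither has a hydrogen. C9 carries a methyl group. C7 carries a furan ring, joined through a ring carbon that has no bond to the oxygen.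

Which atoms meet? Two bonds form. C1-C9 joins the carbon with the trifluoromethyl group to the carbon with the methyl group, and N3-C7 joins the methylated nitrogen to the carbon with the furan ring.

And what becomes of the triple bonds? C1-N5 and C9-C7, each drawn triple on the left, are drawn as ring bonds on the right.

What do you have on the right, then? The product holds a new five-membered ring of two neighbouring nitrogens and three carbons, and it has no formal charges.

Geometries from B3LYP-D3(BJ)/def2-SVP; on them electronic energies in the gas phase, barriers from the separated molecules. The barrier of this step: 10.9 kcal/mol at M06-2X/def2-TZVP; 9.1 kcal/mol at ωB97M-V/def2-TZVP; the move, -1.8 kcal/mol. Of its class 112 steps are computed alike: for them that move has a median of -1.5 kcal/mol, and eight of ten lie between -2.1 kcal/mol and -1.1 kcal/mol: this step lies inside that span. What to allow for on a next step of this class computed alike: 0.6 kcal/mol around the barrier at M06-2X/def2-TZVP with the class's median added, as in eight of ten or more of these steps. With nothing added this step's barrier at M06-2X/def2-TZVP lies 1.8 kcal/mol from the one at ωB97M-V/def2-TZVP; the class's median brings it to 9.4 kcal/mol, which is 0.3 kcal/mol off: within the allowance. This step does not belong to the 112 steps counted.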